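The question: how high is the barrier of the step `O[CH2:4][CH:5](O)[CH2:2][OH:8]>>[O:8]=[CH2:2].[H][H].O/[CH:4]=[CH:5]\O`, and by how much does that number differ from one level of theory to the next?

Six atoms make up the ring of reacting atoms at the saddle point: H8, O8, C2, C5, C4 and H4. The drawn reactant supplies the chain behind this ring. H8 sits on O8, O8 sits on C2, C2 is joined to C5, C5 is joined to C4, and C4 carries H4. H8 and H4 are the two ends of that chain, and H4-H8 forms between them as the new bond. Three bonds of the reactant break: O8-H8, C5-C2 and C4-H4. Two others stay in place and change their order. C2-O8 rises to a double bond, and C4-C5 rises to a double bond. The hydroxyl groups on C4 and C5 take no part in these changes. One molecule becomes three: `[CH2:2]=[O:8]` from C2 and O8, `[H][H]` from H8 and H4, and `O/[CH:4]=[CH:5]\O` from C4, C5 and their hydroxyl groups.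

The saddle point and the minima on both sides were optimised at B3LYP-D3(BJ)/def2-SVP, and every other level here is a single point on those geometries. What height does the saddle point reach at the level of the optimisation? What do B3LYP/def2-SVP, M06-2X/def2-TZVP and ωB97M-V/def2-TZVP give on those structures? How large is the shift at each of them?

Barriers are counted from the minimum at the reactant end of the path; unless something else is named they are given in electronic energy, in the gas phase, at B3LYP-D3(BJ)/def2-SVP. The saddle point of this step has a barrier of 80.2 kcal/mol in electronic energy above the minimum at the reactant end of the path at B3LYP-D3(BJ)/def2-SVP in the gas phase. The single point with the same basis set yields a barrier of 81.9 kcal/mol in electronic energy above the minimum at the reactant end of the path at B3LYP/def2-SVP//B3LYP-D3(BJ)/def2-SVP in the gas phase. The two remaining single points share a basis set of their own. One of them yields a barrier of 91.9 kcal/mol in electronic energy above the minimum at the reactant end of the path at M06-2X/def2-TZVP//B3LYP-D3(BJ)/def2-SVP in the gas phase. The other yields a barrier of 92.0 kcal/mol in electronic energy above the minimum at the reactant end of the path at ωB97M-V/def2-TZVP//B3LYP-D3(BJ)/def2-SVP in the gas phase.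

Now the far end of the path, where the three products stand. The level of the optimisation returns a 38.7 kcal/mol reaction energy in electronic energy between the minima at the two ends of the path at B3LYP-D3(BJ)/def2-SVP in the gas phase. The single point with the same basis set returns a 37.9 kcal/mol reaction energy in electronic energy between the minima at the two ends of the path at B3LYP/def2-SVP//B3LYP-D3(BJ)/def2-SVP in the gas phase. From the other two single points come a 45.5 kcal/mol reaction energy in electronic energy between the minima at the two ends of the path at M06-2X/def2-TZVP//B3LYP-D3(BJ)/def2-SVP in the gas phase and a 44.9 kcal/mol reaction energy in electronic energy between the minima at the two ends of the path at ωB97M-V/def2-TZVP//B3LYP-D3(BJ)/def2-SVP in the gas phase.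

What remains is the size of each shift in the barrier, taken in the same order of levels. Set against B3LYP-D3(BJ)/def2-SVP, B3LYP/def2-SVP//B3LYP-D3(BJ)/def2-SVP raises the barrier, counted from the minimum at the reactant end of the path, by 1.7 kcal/mol, both in electronic energy in the gas phase. For the next level in that order, set against B3LYP-D3(BJ)/def2-SVP, M06-2X/def2-TZVP//B3LYP-D3(BJ)/def2-SVP raises the barrier, counted from the minimum at the reactant end of the path, by 11.7 kcal/mol, both in electronic energy in the gas phase. Finally, set against B3LYP-D3(BJ)/def2-SVP, ωB97M-V/def2-TZVP//B3LYP-D3(BJ)/def2-SVP raises the barrier, counted from the minimum at the reactant end of the path, by 11.8 kcal/mol, both in electronic energy in the gas phase.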